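`CC(C)(C)O/[CH:6]=[CH:3]/[CH2:8][B:4](Cl)Cl>>CC(C)(C)O[C@H:6]([CH:3]=[CH2:8])[B:4](Cl)Cl`

`C[Si](C)(C)/[CH:6]=[CH:3]/[CH2:8][B:4](Cl)Cl>>C[Si](C)(C)[C@H:6]([CH:3]=[CH2:8])[B:4](Cl)Cl`

As drawn, from left to right, either reaction is a 1,3-borotropic shift of an allylboron compound.

The tert-butoxy member and the trimethylsilyl member share one reacting frame. It is a chain of three carbon atoms, C6, C3 and C8, with a double bond between C6 and C3 and a methylene group at C8. That methylene carbon carries the boron atom B4, and B4 bears two chlorine atoms. In either reaction the boron passes from one end of the chain to the other: B4-C6 forms and B4-C8 breaks. In the same step C8-C3 rises to a double bond and C3-C6 drops to a single bond. The two chlorine atoms stay on B4 throughout.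

The one group that is changed stands on C6, an atom that gains a bond. The tert-butoxy member has a tert-butoxy group there, attached through its oxygen atom. The trimethylsilyl member has a trimethylsilyl group in that position, attached through its silicon atom. Each product is an isomer of its reactant, with a terminal vinyl group made up of C3 and C8. In each product C6 is a stereocentre that bears one hydrogen atom, the varied group, that vinyl group and the dichloroboryl group.

The zero of both barriers is the reactant at its lowest located minimum; both media use one set of geometries, optimised in the gas phase; every barrier below is an electronic energy at B3LYP-D3(BJ)/def2-SVP; no lower barrier is named where the two lie within 1.0 kcal/mol.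

In the gas phase the calculation gives 26.9 kcal/mol for the tert-butoxy member and 21.2 kcal/mol for the trimethylsilyl member; between the two lies a gap of 5.7 kcal/mol, the trimethylsilyl member being the lower.

For the tert-butoxy member the barrier in a conductor-like polarizable continuum model of acetonitrile is 25.1 kcal/mol, for the trimethylsilyl member it is 18.4 kcal/mol; the trimethylsilyl member's is the lower by 6.7 kcal/mol.

From the gas phase to the conductor-like model of acetonitrile the tert-butoxy member's barrier moves by -1.8 kcal/mol and the trimethylsilyl member's by -2.8 kcal/mol; the gap between the two, counted as the trimethylsilyl member's barrier less the tert-butoxy member's, changes from -5.7 kcal/mol to -6.7 kcal/mol, by 1.0 kcal/mol.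

Across 90 counted pairs of 91 reactions in this class, 0.5 kcal/mol is the median size of a barrier's move and 0.2 kcal/mol that of a gap's; eight of ten gaps move by 0.4 kcal/mol or less; of the 56 pairs whose gap is called in the gas phase, the order in the conductor-like model of acetonitrile is the same in 54, the reverse in none and too close to call in 2; this pair is among those counted.

If a further pair of this class is in question, carry the gap over from the gas phase to the conductor-like model of acetonitrile unchanged and allow 0.4 kcal/mol, which covers eight cases of ten; a barrier by itself moves by 0.5 kcal/mol in the median, at least twice as far as a gap (0.2 kcal/mol); none of these numbers says how accurate the continuum model is.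

With 1.0 kcal/mol, the move of this pair's gap lies beyond the allowance of 0.4 kcal/mol; and the order stands: the lower barrier is the trimethylsilyl member's in the gas phase and in the conductor-like model of acetonitrile.

How often such an estimate holds was counted on some computed cases of the class; for further cases it may hold less often.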